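`F/[CH:1]=[CH:8]/[CH:5]=[CH2:7].C[C:4]#[C:2]C#N>>C[C:4]1=[C:2](C#N)[CH2:7][CH:5]=[CH:8][C@@H:1]1F`

`C/[CH:1]=[CH:8]/[CH:5]=[CH2:7].C[C:4]#[C:2]C#N>>C[C@@H:1]1[CH:8]=[CH:5][CH2:7][C:2](C#N)=[C:4]1C`

The two reactions drawn here belong to one class: read from left to right, each is a Diels-Alder reaction with an alkyne as the dienophile.

In both reactions the partner is the same alkyne, whose triple bond C2-C4 carries a methyl group on C4 and a cyano group on C2. Also shared is the diene chain of C1, C8, C5 and C7, with double bonds C8-C1 and C7-C5 joined by the single bond C5-C8, and with C7 as a methylene end. In the fluoro member and in the methyl member alike, two bonds form, C7-C2 and C1-C4, and no bond breaks as drawn. Within the diene, C8-C1 drops to a single bond, C7-C5 drops to a single bond, and C5-C8 rises to a double bond. The triple bond C2-C4 becomes a double bond. The one group that is changed sits on C1: a fluorine atom in the fluoro member, a methyl group in the methyl member. C1 is an end of the diene and gains the new bond C1-C4, so the changed group stands directly on a reacting atom. Each product is a six-membered ring of C1, C8, C5, C7, C2 and C4, with C7 as its methylene carbon and C1 as a stereocentre bearing the changed group and one hydrogen.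

The energies in both media rest on the geometries optimised in the gas phase; all barriers here are electronic energies from one level, B3LYP-D3(BJ)/def2-SVP; for either member a barrier is the height above the separated molecules; at 1.0 kcal/mol or less a gap counts as too close to call.

The barriers in the gas phase are 16.4 kcal/mol for the fluoro member and 18.7 kcal/mol for the methyl member; between the two lies a gap of 2.3 kcal/mol, the fluoro member being the lower.

In a conductor-like polarizable continuum model of acetonitrile the calculation gives 16.8 kcal/mol for the fluoro member and 18.4 kcal/mol for the methyl member: the two lie 1.6 kcal/mol apart, and the fluoro member has the lower barrier.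

With the change of medium the fluoro member's barrier moves by +0.4 kcal/mol and the methyl member's by -0.3 kcal/mol; the gap between the two, counted as the methyl member's barrier less the fluoro member's, changes from +2.3 kcal/mol to +1.6 kcal/mol, by 0.7 kcal/mol.

Over 195 counted pairs, made of 214 reactions of this class, barriers move by 0.7 kcal/mol in the median, gaps by 0.5 kcal/mol, each taken without its sign; in eight of ten pairs the gap moves by 0.9 kcal/mol at most; 122 of the pairs have a gap that is called in the gas phase: in the conductor-like model of acetonitrile the order is kept in 108 of these, turned round in none and too close to call in 14; this pair is one of those counted.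

With a further pair of the class in view, the gap in the gas phase carries over to the conductor-like model of acetonitrile as it is, within 0.9 kcal/mol in eight cases of ten; against a gap's 0.5 kcal/mol, a barrier's own median move is 0.7 kcal/mol: more, but not twice as much; what is counted is what the change of medium does to a pair's gap, not the error of the continuum model.

Here the gap moves by 0.7 kcal/mol, which is within the allowance of 0.9 kcal/mol; and the order stands: the lower barrier is the fluoro member's in the gas phase and in the conductor-like model of acetonitrile.

How often such an estimate holds was counted on some computed cases of the class; for further cases it may hold less often.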